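The reactant `[CH3:5][CH2:2][O:3][CH:1]=[O:8]` is an ester with nothing but a hydrogen on the carbonyl carbon C1. C1 is double-bonded to O8 and single-bonded to O3, and O3 carries an unbranched ethyl group: the methylene carbon C2, then the terminal carbon C5, which holds H5. With labels the step reads `[CH3:5][CH2:2][O:3][CH:1]=[O:8]>>[CH2:5]=[CH2:2].[O:3]=[CH:1][OH:8]`.

Which bonds must change? H5-C5 breaks and C2-O3 breaks, while H5-O8 forms. In the drawn structures C5-C2 rises to a double bond, O3-C1 rises to a double bond, and C1-O8 drops to a single bond. The products are `[CH2:5]=[CH2:2]` and `[O:3]=[CH:1][OH:8]`. The reacting atoms C5, C2, O3, C1, O8 and H5 close a ring of six atoms at the transition state.

What would one expect from the structures alone? The forecaster reasoned that C2 has no alkyl group to support developing positive charge and that C5 has no acidifying neighbour, so the barrier should be on the high side for an elimination of this kind. The forecaster thought that O8 would accept the hydrogen readily, so H5-C5 was expected to change before H5-O8. The forecaster pictured H5 about midway between C5 and O8 at the top, so the transition state should be central. It reasoned that no intermediate would interrupt the ring of shifting bonds, so the path should run in one stage.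

Two conventions are needed for the walk along the path. For the energies, energies are given in electronic energy at B3LYP-D3(BJ)/def2-SVP in the gas phase, unless something else is named, and a barrier is counted from the minimum at the reactant end of the path. For the bonds, by bond order is meant the Wiberg bond order in the IAO basis, by charge the IAO charge.

Where do the atoms stand near the start of the stretch? The things to look at are the gap between H5 and O8 and the link from the ethyl group to O3: 3% into the stretch of the path in which the bonds change, the electronic energy at B3LYP-D3(BJ)/def2-SVP in the gas phase stands at 17.6 kcal/mol above the minimum at the reactant end of the path; H5-O8 is 1.85 Å long (bond order 0.04), H5-C5 is 1.09 Å long (0.90), C2-O3 is 1.60 Å long (0.85).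

The next thing to look at is the hydrogen itself, between its carbon and the carbonyl oxygen, alongside the carbon-oxygen link. In the middle of the stretch, 50% into that stretch the energy stands at 47.8 kcal/mol; H5-O8 is 1.43 Å long (bond order 0.23), H5-C5 is 1.21 Å long (0.61), C2-O3 is 1.98 Å long (0.50).

Where does the top lie? The calculation places it just beyond that point: the transition state comes at 55% of the stretch of the path in which the bonds change. On its character, the blind forecast that the transition state would be central holds: judged by how far the bond changes have come, the transition state is central.

Do the bonds change one after the other? For the link from the ethyl group to the ester oxygen, C2-O3 reaches half of its change at 51% of the stretch of the path in which the bonds change. For the hydrogen, H5-C5 reaches half of its change at 54% of that stretch, and H5-O8 reaches half of its change at 56% of that stretch. On the sequence, the blind forecast that H5-C5 would change before H5-O8 along the path stays open: the calculation does not settle it.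

Does the path pause anywhere on the way? On its shape, the forecast that the path would run in one stage holds: the path has a single stage.

How high is the climb? The calculation gives a 49.5 kcal/mol barrier in electronic energy above the minimum at the reactant end of the path at B3LYP-D3(BJ)/def2-SVP in the gas phase. A single-point energy on the same geometries gives a 53.4 kcal/mol barrier in electronic energy above the minimum at the reactant end of the path at ωB97M-V/def2-TZVP//B3LYP-D3(BJ)/def2-SVP in the gas phase. On the height, the blind forecast of 46.0 kcal/mol for the barrier in electronic energy above the minimum at the reactant end of the path at B3LYP-D3(BJ)/def2-SVP in the gas phase came out 3.5 kcal/mol too low.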